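`C=C[N:4]=[N+:5]=[N-:1].C[C:9]#[C:6]c1ccco1`

The ring to keep in view is the one the reacting atoms form at the saddle point: five atoms, N4, N5, N1, C6 and C9, in the step `C=C[N:4]=[N+:5]=[N-:1].C[C:9]#[C:6]c1ccco1>>C=C[n:4]1[n:5][n:1][c:6](-c2ccco2)[c:9]1C`. The step drawn here, read from left to right, is a 1,3-dipolar cycloaddition of an azide to an alkyne. Reading the drawing, N4 carries the vinyl group, N1 is the bare terminal nitrogen, and N5 sits between them. On the alkyne, C9 bears the methyl group and C6 bears the furan ring. Two bonds form, N4-C9 and N1-C6. The product is a five-membered triazole ring with the vinyl group on N4, the methyl group on C9 and the furan ring on C6.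

The saddle point and the minima on both sides were optimised at B3LYP-D3(BJ)/def2-SVP, and every other level in these notes is a single point on those geometries. How high is the barrier at the geometry's own level? And how far does the number differ when the same structures go to other levels? For these notes, unless the sentence names something else, read every energy as electronic energy at B3LYP-D3(BJ)/def2-SVP in the gas phase and every barrier as measured from the separated molecules.

At the geometry's own level, the calculation arrives at a 14.3 kcal/mol barrier at B3LYP-D3(BJ)/def2-SVP in the gas phase, in electronic energy, above the separated molecules. For the whole step from the two reactants to the triazole, it has a reaction energy of -71.4 kcal/mol at B3LYP-D3(BJ)/def2-SVP in the gas phase, in electronic energy, between the separate, relaxed molecules of the two sides. These two are my reference for every shift below.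

Now the single points, taken one functional after another, and within a functional one basis set after another. The opening single point keeps the basis set of the geometries and comes out at a 20.4 kcal/mol barrier at B3LYP/def2-SVP//B3LYP-D3(BJ)/def2-SVP in the gas phase, in electronic energy, above the separated molecules. For the reaction, that same single point yields a reaction energy of -64.5 kcal/mol at B3LYP/def2-SVP//B3LYP-D3(BJ)/def2-SVP in the gas phase, in electronic energy, between the separate, relaxed molecules of the two sides. From B3LYP-D3(BJ)/def2-SVP to B3LYP/def2-SVP//B3LYP-D3(BJ)/def2-SVP the barrier, counted from the separated molecules, rises by 6.1 kcal/mol; both barriers are in electronic energy in the gas phase.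

Next functional, on that basis set again: here the calculation returns an 18.8 kcal/mol barrier at ωB97X-D/def2-SVP//B3LYP-D3(BJ)/def2-SVP in the gas phase, in electronic energy, above the separated molecules. The reaction entry for this single point is a reaction energy of -78.1 kcal/mol at ωB97X-D/def2-SVP//B3LYP-D3(BJ)/def2-SVP in the gas phase, in electronic energy, between the separate, relaxed molecules of the two sides. From B3LYP-D3(BJ)/def2-SVP to ωB97X-D/def2-SVP//B3LYP-D3(BJ)/def2-SVP the barrier, counted from the separated molecules, rises by 4.5 kcal/mol; both barriers are in electronic energy in the gas phase.

Staying with that functional, I turn to the other two basis sets. The first of them supplies a 20.4 kcal/mol barrier at ωB97X-D/6-311+G(d,p)//B3LYP-D3(BJ)/def2-SVP in the gas phase, in electronic energy, above the separated molecules, and beside it stands a reaction energy of -72.4 kcal/mol at ωB97X-D/6-311+G(d,p)//B3LYP-D3(BJ)/def2-SVP in the gas phase, in electronic energy, between the separate, relaxed molecules of the two sides. From B3LYP-D3(BJ)/def2-SVP to ωB97X-D/6-311+G(d,p)//B3LYP-D3(BJ)/def2-SVP the barrier, counted from the separated molecules, rises by 6.1 kcal/mol; both barriers are in electronic energy in the gas phase.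

The remaining basis set brings a 22.7 kcal/mol barrier at ωB97X-D/def2-TZVP//B3LYP-D3(BJ)/def2-SVP in the gas phase, in electronic energy, above the separated molecules. Its entry for the reaction is a reaction energy of -70.1 kcal/mol at ωB97X-D/def2-TZVP//B3LYP-D3(BJ)/def2-SVP in the gas phase, in electronic energy, between the separate, relaxed molecules of the two sides. From B3LYP-D3(BJ)/def2-SVP to ωB97X-D/def2-TZVP//B3LYP-D3(BJ)/def2-SVP the barrier, counted from the separated molecules, rises by 8.4 kcal/mol; both barriers are in electronic energy in the gas phase.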